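The bonds to be made and broken are named by the labels of `C/[CH:1]=[CH:5]\O.C=[C:8](C)[N:6](C)N>>C=[C:8](C)[CH:1](C)[CH:5](O)[N:6](C)N`. C8-C1 forms and N6-C5 forms. N6-C8 breaks. C5-C1 drops to a single bond. As drawn, C8 carries a methyl group and a methylene end, C1 a methyl group and C5 a hydroxyl group, while N6 carries a methyl group and an amino group. N6 is bonded to C8 on the left of the arrow and to C5 on the right, and C1 stays attached to C5. At the saddle point the reacting atoms form a ring of four atoms.

This saddle point and the minima on both sides were optimised at B3LYP-D3(BJ)/def2-SVP in the gas phase; every other level in this discussion is a single point on those structures. How high does the saddle point stand above the separated molecules? How far does that height differ from one level to another, with the structures held as they are?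

For the energies, barriers are counted from the separated molecules; unless something else is named they are given in electronic energy, in the gas phase, at B3LYP-D3(BJ)/def2-SVP. The calculation finds a barrier of 56.0 kcal/mol in electronic energy above the separated molecules at B3LYP-D3(BJ)/def2-SVP in the gas phase. Beside this value stands a barrier of 66.1 kcal/mol in electronic energy above the separated molecules at B3LYP/def2-SVP//B3LYP-D3(BJ)/def2-SVP in the gas phase. Next comes a barrier of 58.5 kcal/mol in electronic energy above the separated molecules at M06-2X/def2-TZVP//B3LYP-D3(BJ)/def2-SVP in the gas phase.

How do these two values stand against the barrier at the level of the geometry? Take the dispersion term first. At B3LYP-D3(BJ)/def2-SVP, in electronic energy, the D3(BJ) dispersion term lowers the barrier, counted from the separated molecules, by 10.1 kcal/mol. Now the second comparison. Set against B3LYP-D3(BJ)/def2-SVP, M06-2X/def2-TZVP//B3LYP-D3(BJ)/def2-SVP raises the barrier, counted from the separated molecules, by 2.5 kcal/mol, both in electronic energy in the gas phase.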